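Start at the reacting atoms, as drawn in `C[O:8][C@H:5](C)[C:1](N)(O)[OH:2]>>C[O:8][C@:1](N)(O)[C@H:5](C)[OH:2]`: C1 bears an amino group and two hydroxyl groups, one of them with the oxygen O2, and it is bonded to C5; C5 bears a hydrogen, a methyl group and the methoxy oxygen O8. What changes in this step is this: two carbon-oxygen bonds form and two carbon-oxygen bonds break; the class of this step holds steps that start from one molecule, taken from two public data sets and computed anew, that share one pattern of such changes with it. The sorting looks at the changing bonds and at which of them share an atom, at nothing beyond in the molecule; the members hold up to 9 non-hydrogen atoms.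

The reactant is a single open-chain molecule with two neighbouring substituted carbons, and four of its atoms take part: C1, O2, C5 and O8. O8 is an ether oxygen, held between C5 and its own methyl group. O2 is a hydroxyl oxygen on C1 and carries a hydrogen. C5 has four different groups on it and is a stereocentre in the reactant. C1 bears two alike hydroxyl groups and is no stereocentre there. On the way to the product, C1-O2 breaks and C5-O8 breaks, while C1-O8 forms and C5-O2 forms. At the saddle point the reacting atoms form a ring of four atoms, running C1, O2, C5, O8. In the product the methoxy group is new on C1, beside the amino group and the remaining hydroxyl group, and a hydroxyl group is new on C5, beside its hydrogen and methyl group. C1 now bears four different groups and is drawn as a stereocentre.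

Geometries from B3LYP-D3(BJ)/def2-SVP; on them electronic energies in the gas phase, barriers from the minimum at the reactant end of the path. +3.2 kcal/mol: by so much this step's barrier moves from B3LYP-D3(BJ)/def2-SVP, 80.2 kcal/mol, to ωB97M-V/def2-TZVP, 83.4 kcal/mol. The 127 steps of its class computed alike show +3.4 kcal/mol in the median for that change, eight of ten between +0.9 kcal/mol and +5.3 kcal/mol: this step lies inside that span. For a next step computed alike expect the barrier at ωB97M-V/def2-TZVP within 2.5 kcal/mol of its barrier at B3LYP-D3(BJ)/def2-SVP plus the class's median: it held in eight of ten or more of these steps. Taken as it is, this step's barrier at B3LYP-D3(BJ)/def2-SVP misses the one at ωB97M-V/def2-TZVP by 3.2 kcal/mol; the sum with the median, 83.6 kcal/mol, is 0.2 kcal/mol off, within the allowance. This step is one of the 127 steps counted.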